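At the reactant end of the path stands `[H]/N=[C:5]1\[NH:7][C:9](=O)[N:8]1N`, a ring of four atoms in which two carbons and two nitrogens alternate. C5 carries an exocyclic imine group, C9 carries the carbonyl oxygen, N7 bears a hydrogen, and N8 bears an amino group. Each ring nitrogen is joined to both ring carbons, so the ring holds four carbon-nitrogen bonds, all drawn single.

The products are `N=[C:5]=[N:8]N` and `O=[C:9]=[NH:7]`. Reading the labels across the arrow shows how the ring is divided. C5 stays with N8 and C9 stays with N7. Two opposite ring bonds are therefore given up: N8-C9 breaks and N7-C5 breaks. The two ring bonds that remain are drawn as double bonds in the fragments: N7-C9 rises to a double bond, and N8-C5 rises to a double bond. The reacting atoms are the four ring atoms themselves, and the transition state keeps them in a ring of four.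

The drawn structures leave several things open. Do the two ring bonds give way at one time, or one after the other? Where on the path does the transition state lie? How high is the barrier? What remains of the two bonds at the product end?

Two conventions are needed for following the path. For the energies, the level is B3LYP-D3(BJ)/def2-SVP in the gas phase and the energies are given in electronic energy, unless something else is named; a barrier is counted from the minimum at the reactant end of the path. For the bonding, the bond orders are of Wiberg's kind, in the IAO basis.

The place to look at the start of the stretch is the pair of ring bonds that will be given up, each with its length and its bond order. The calculation finds that 2% into the stretch of the path in which the bonds change, the electronic energy at B3LYP-D3(BJ)/def2-SVP in the gas phase stands at 8.1 kcal/mol above the minimum at the reactant end of the path; N8-C9 is 1.40 Å long (bond order 1.00), N7-C5 is 1.58 Å long (0.89).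

The question of sequence comes next, and the calculation settles it: along the path N8-C9 lags behind N7-C5. The separate markers of each bond locate this on the path: N7-C5 reaches half of its change at 27% of the stretch of the path in which the bonds change, and N8-C9 reaches half of its change at 65% of that stretch.

Next comes the position of the saddle point between these markers. According to the calculation, the transition state comes at 45% of that stretch. The height of that point is the path's own barrier, for which the calculation gives a 35.4 kcal/mol barrier in electronic energy above the minimum at the reactant end of the path at B3LYP-D3(BJ)/def2-SVP in the gas phase. A single-point energy on the same geometries gives a 37.9 kcal/mol barrier in electronic energy above the minimum at the reactant end of the path at ωB97M-V/def2-TZVP//B3LYP-D3(BJ)/def2-SVP in the gas phase.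

What is left to inspect is the product end of the stretch, where the two fragments stand side by side and the same two distances tell how much contact between them remains. There the calculation finds that 99% into the stretch of the path in which the bonds change, the electronic energy at B3LYP-D3(BJ)/def2-SVP in the gas phase stands at 23.7 kcal/mol above the minimum at the reactant end of the path; N8-C9 is 2.22 Å long (bond order 0.12), N7-C5 is 2.86 Å long (0.00).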